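`CC[C:9](=[O:1])/[C:4](c1cccnc1)=[C:5](/C)[O:6][SiH3:7]>>CC/[C:9]([O:1][SiH3:7])=[C:4](\c1cccnc1)[C:5](C)=[O:6]`

`CC[C:9](=[O:1])/[C:4](C(=O)C(F)(F)F)=[C:5](/C)[O:6][SiH3:7]>>CC/[C:9]([O:1][SiH3:7])=[C:4](\C(=O)C(F)(F)F)[C:5](C)=[O:6]`

Each of the two reactions drawn here, read from left to right, is a 1,5-shift of a silyl group between the two oxygens of a silyl enol ether of a 1,3-dicarbonyl compound.

Both reactions share one reacting chain, and everything along it is drawn alike in the two reactants. C9 carries an ethyl group and is double-bonded to O1, which makes a ketone carbonyl. C9 is bonded to C4, and C4 is double-bonded to C5. C5 carries a methyl group and O6, and O6 is bonded to the silicon atom Si7, which bears three hydrogens. In each reaction, O1-Si7 forms and O6-Si7 breaks. The carbon-oxygen and carbon-carbon bonds of the chain exchange their drawn orders: C9-C4 rises to a double bond, C5-O6 rises to a double bond, O1-C9 drops to a single bond and C4-C5 drops to a single bond.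

The one group that is changed stands on C4. In the 3-pyridyl member it is a pyridine ring, joined through the ring carbon two bonds from the ring nitrogen. In the trifluoroacetyl member it is a carbonyl carbon that bears a trifluoromethyl group. C4 itself gains and loses no bond as drawn: it is the middle atom of the carbon chain, next to C9 and C5, and two bonds from each of the oxygens that exchange the silyl group. Each product has the silyl group on O1, an ethyl-bearing C9 double-bonded to C4, and a methyl ketone at C5 and O6, with the varied group still on C4.

Each structure is optimised at B3LYP-D3(BJ)/def2-SVP, and the harmonic frequencies are computed on it at the same level; for either member a barrier is the height above the reactant at its lowest located minimum; no lower barrier is named where the two lie within 1.0 kcal/mol; the level B3LYP-D3(BJ)/def2-SVP and the gas phase apply to every barrier here; 298.15 K and 1 atm, ideal gas, are the conditions of the free energies.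

In electronic energy the barrier is 4.8 kcal/mol for the 3-pyridyl member and 3.0 kcal/mol for the trifluoroacetyl member: the two lie 1.8 kcal/mol apart, and the trifluoroacetyl member has the lower barrier.

The barriers in free energy are 5.3 kcal/mol for the 3-pyridyl member and 3.9 kcal/mol for the trifluoroacetyl member; the trifluoroacetyl member's is the lower by 1.4 kcal/mol.

Going from electronic energy to free energy, the barrier of the 3-pyridyl member moves by +0.5 kcal/mol, that of the trifluoroacetyl member by +0.9 kcal/mol; the gap, the trifluoroacetyl member's barrier less the 3-pyridyl member's, goes from -1.8 kcal/mol to -1.4 kcal/mol: a move of 0.4 kcal/mol.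

Over 42 counted pairs, made of 51 reactions of this class, the sizes of the moves have these medians: 1.2 kcal/mol for a barrier, 0.4 kcal/mol for a gap; for eight of ten gaps the move is 0.6 kcal/mol or less; 16 of the pairs have a gap that is called in electronic energy: in free energy the order is kept in 13 of these, turned round in none and too close to call in 3; this pair is one of those counted.

Should a further pair of this class come up, the estimate of the gap in free energy is the gap in electronic energy, to within 0.6 kcal/mol in eight cases of ten; against a gap's 0.4 kcal/mol, a barrier's own median move is 1.2 kcal/mol: twice as much or more; none of these numbers says how accurate the harmonic treatment is.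

Here the gap moves by 0.4 kcal/mol, which is within the allowance of 0.6 kcal/mol; the order of the two holds, with the trifluoroacetyl member the lower in electronic energy as in free energy.

How often such an estimate holds was counted on some computed cases of the class; for further cases it may hold less often.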